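`C[CH2:3][OH:4].C1COC(C[CH:6]=[O:5])O1`

Let us read the board slowly. C3 carries a methyl group, the hydroxyl oxygen O4 and the hydrogen H3, and H4 sits on O4. C6 is an aldehyde carbon, double-bonded to O5, and next to it stands a methylene group. That methylene leads on to a dioxolane ring. The whole step as drawn is `C[CH2:3][OH:4].C1COC(C[CH:6]=[O:5])O1>>C[CH:3]=[O:4].C1COC(C[CH2:6][OH:5])O1`. H3 goes from C3 to C6, and H4 goes from O4 to O5. So H3-C6 and H4-O5 form, while H3-C3 and O4-H4 break. On the drawing, C3-O4 rises to a double bond and C6-O5 drops to a single bond.

The step drawn here, read from left to right, is an uncatalysed transfer of two hydrogens from an alcohol to a carbonyl group.

From these structures the forecaster expected H4 to be the cheap mover, passing between two oxygens that would lie close. H3 should be the expensive one, since two carbons would have to approach and both partners would distort. The forecaster concluded that H4-O5 would form before H3-C6, on a path in two recognisable stages. The forecaster reasoned that swapping one aldehyde for another would be close to thermoneutral, and that this would place the transition state at the centre. The forecaster judged that a carbonyl with no acid, base or metal to polarise it would face a very high barrier.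

Now we walk the path with the calculation in hand. As we go, unless something else is named, barriers are counted from the complex of the two partners and given in electronic energy, in the gas phase, at B3LYP-D3(BJ)/def2-SVP. We also fix a word: by bond order is meant the Wiberg bond order in the IAO basis.

We put a finger on H3 and H4: once 3% of the stretch of the path in which the bonds change lies behind, the electronic energy at B3LYP-D3(BJ)/def2-SVP in the gas phase has come to 12.3 kcal/mol above the complex of the two partners; H3-C6 measures 1.89 Å (bond order 0.06), H4-O5 measures 1.67 Å (0.09), H3-C3 measures 1.11 Å (0.87), O4-H4 measures 0.98 Å (0.78).

Where does the transition state lie? The transition state lies at 48% of the stretch of the path in which the bonds change. The blind forecast that the transition state would be central holds: early or late is judged here by the bond orders: on average the four forming and breaking bonds have come 49% of their way at the transition state (early under 40%, late over 60%), which makes it central; the place on the way, in per cent of the stretch, is a second measure.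

How do the two bonds at H3 compare at the transition state? At the transition state, H3-C3 and H3-C6 are about equally far along. And the two bonds at H4? H4-O5 and O4-H4 are about equally far along at the transition state.

How high is the climb to that saddle point? We write down a barrier that comes to 34.9 kcal/mol above the complex of the two partners, in electronic energy at ωB97M-V/def2-TZVP//B3LYP-D3(BJ)/def2-SVP in the gas phase. Beside it goes a barrier that comes to 29.5 kcal/mol above the complex of the two partners, in electronic energy at B3LYP-D3(BJ)/def2-SVP in the gas phase. The blind forecast of 42.0 kcal/mol for the barrier in electronic energy above the complex of the two partners at B3LYP-D3(BJ)/def2-SVP in the gas phase came out 12.5 kcal/mol too high.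

Do the breaking bonds change together or one after the other? Along the path H3-C3 and O4-H4 change together. And where do the forming bonds H3-C6 and H4-O5 reach their midway mark? H3-C6 is half changed at 48% of the stretch of the path in which the bonds change, and H4-O5 is half changed at 50% of that stretch. On the sequence of these two, the blind forecast that H4-O5 would change before H3-C6 along the path stays open: the calculation does not settle it. Turning to the shape of the profile: the forecast that the path would run in two stages does not hold: the path has a single stage.

Back to H3 and H4: once 96% of the stretch of the path in which the bonds change lies behind, the electronic energy at B3LYP-D3(BJ)/def2-SVP in the gas phase has come to 10.0 kcal/mol above the complex of the two partners; H3-C6 measures 1.11 Å (bond order 0.88), H4-O5 measures 0.98 Å (0.76), H3-C3 measures 1.86 Å (0.06), O4-H4 measures 1.61 Å (0.11).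

The point at 96% of that stretch is not the path's end: its energy stands 12.5 kcal/mol above the minimum at the product end of the path. For the step as a whole we write a -2.5 kcal/mol reaction energy between the minima at the two ends of the path, in electronic energy at B3LYP-D3(BJ)/def2-SVP in the gas phase.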